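The diene `[CH2:5]=[CH:1]/[CH:7]=[CH:8]/Cl` is a chain of four carbons: C5 is a bare methylene end, C1 and C7 are the inner carbons, and C8, the other end, carries the chlorine. The dienophile `O=C/[CH:3]=[CH:9]/c1ccco1` has its double bond between C3 and C9. C3 carries the aldehyde group and C9 carries the furyl ring. What has to happen? Two new carbon-carbon bonds must form and close a ring of six atoms, and there are two ways to pair the ends. On the ortho paths C5-C9 and C8-C3 form, as in `Cl/[CH:8]=[CH:7]/[CH:1]=[CH2:5].O=C/[CH:3]=[CH:9]/c1ccco1>>O=C[C@@H:3]1[C@H:8](Cl)[CH:7]=[CH:1][CH2:5][C@H:9]1c1ccco1`. On the meta paths C5-C3 and C8-C9 form, as in `Cl/[CH:8]=[CH:7]/[CH:1]=[CH2:5].O=C/[CH:3]=[CH:9]/c1ccco1>>O=C[C@@H:3]1[CH2:5][CH:1]=[CH:7][C@@H:8](Cl)[C@H:9]1c1ccco1`. Each pairing comes as an endo path and an exo path, which gives four paths from the same two molecules. In all four, C1-C7 rises to a double bond. C5-C1, C7-C8 and C3-C9 each drop to a single bond.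

What might separate the four, with only the structures to go on? The forecaster reasoned that the chlorine lone pairs would push density through the diene and make C5 the more nucleophilic end. It reasoned that the aldehyde would draw density from C9 and make C9 the more electrophilic carbon of the dienophile. The forecaster expected that these two ends would seek each other, which means the ortho pairing. The forecaster thought that the meta paths would force the chlorine and the furyl ring together at the forming C8-C9 bond. The forecaster argued that the endo approach would bring the aldehyde carbonyl over the diene and lower the barrier. It thought that the exo approach would lose that overlap. The forecaster expected that both ortho paths would have lower barriers than both meta paths, and that endo would lie below exo within each pairing.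

Unless something else is named, an energy here is an electronic energy at ωB97M-V/def2-TZVP on geometries from B3LYP-D3(BJ)/def2-SVP in the gas phase, and a barrier is counted from the separated molecules. The blind forecast that the barriers would rise in the order the endo ortho path, the exo ortho path, the endo meta path and the exo meta path stays open: the calculation does not settle it: in rising order of the barrier in electronic energy above the separated molecules at ωB97M-V/def2-TZVP//B3LYP-D3(BJ)/def2-SVP in the gas phase: the endo ortho path, 18.0 kcal/mol, and the exo meta path, 18.0 kcal/mol, and the endo meta path, 18.3 kcal/mol, and the exo ortho path, 18.8 kcal/mol, about the same.

What do the four saddle points look like, then? By bond order is meant the Wiberg bond order in the IAO basis, at B3LYP-D3(BJ)/def2-SVP. Start with the exo meta path: C5-C3 at the transition state of the exo meta path, 2.20 Å, and C8-C9, 2.22 Å, are about the same. In bond order, C5-C3 has covered 40% of the way to its product bond order at the transition state of the exo meta path, and C8-C9 has covered 36% of the way to its product bond order. At the transition state of the exo meta path, C5-C3 and C8-C9 are about equally far along.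

Does the endo ortho path look the same? C8-C3 at the transition state of the endo ortho path, 2.30 Å, is longer than C5-C9, 2.12 Å. The bond orders add this: C5-C9 has covered 44% of the way to its product bond order at the transition state of the endo ortho path, and C8-C3 has covered 31% of the way to its product bond order.

The endo meta path comes next, with a sceptic's question attached: does a gap in length mean a gap in bond order? C8-C9 at the transition state of the endo meta path, 2.26 Å, is longer than C5-C3, 2.17 Å. Here C5-C3 has covered 40% of the way to its product bond order at the transition state of the endo meta path, and C8-C9 has covered 36% of the way to its product bond order. C5-C3 and C8-C9 are about equally far along at the transition state of the endo meta path.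

That leaves the exo ortho path. C8-C3 at the transition state of the exo ortho path, 2.33 Å, is longer than C5-C9, 2.10 Å. By bond order, C5-C9 has covered 45% of the way to its product bond order at the transition state of the exo ortho path, and C8-C3 has covered 33% of the way to its product bond order. Where do these saddle points stand on their paths? The transition state is early in all four paths.

Now the barriers, pair by pair. The barrier in electronic energy above the separated molecules at ωB97M-V/def2-TZVP//B3LYP-D3(BJ)/def2-SVP in the gas phase of the exo meta path and that of the endo ortho path lie 0.0 kcal/mol apart, which counts as about the same. The exo meta path and the endo ortho path lie too close to name a winner. The third path enters here: the barrier in electronic energy above the separated molecules at ωB97M-V/def2-TZVP//B3LYP-D3(BJ)/def2-SVP in the gas phase of the endo meta path and that of the exo meta path lie 0.3 kcal/mol apart, which counts as about the same. The fourth comes in the same way: the barrier in electronic energy above the separated molecules at ωB97M-V/def2-TZVP//B3LYP-D3(BJ)/def2-SVP in the gas phase of the exo ortho path and that of the exo meta path lie 0.8 kcal/mol apart, which counts as about the same. Across the series the calculation has a range of 0.8 kcal/mol between the lowest and the highest value of the barrier in electronic energy above the separated molecules at ωB97M-V/def2-TZVP//B3LYP-D3(BJ)/def2-SVP in the gas phase in the series.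

A sceptic also asks for a second reading of the same saddle points. It starts with a barrier of 11.6 kcal/mol in electronic energy above the separated molecules at B3LYP-D3(BJ)/def2-SVP in the gas phase on the exo meta path. Beside it stands a barrier of 12.3 kcal/mol in electronic energy above the separated molecules at B3LYP-D3(BJ)/def2-SVP in the gas phase on the endo ortho path. Next comes a barrier of 11.9 kcal/mol in electronic energy above the separated molecules at B3LYP-D3(BJ)/def2-SVP in the gas phase on the endo meta path. Then comes a barrier of 12.8 kcal/mol in electronic energy above the separated molecules at B3LYP-D3(BJ)/def2-SVP in the gas phase on the exo ortho path.

What remains is the energy of each product against the starting pair. The calculation has a reaction energy of -39.4 kcal/mol in electronic energy between the separate, relaxed molecules of the two sides at ωB97M-V/def2-TZVP//B3LYP-D3(BJ)/def2-SVP in the gas phase on the exo meta path. Beside it stands a reaction energy of -40.4 kcal/mol in electronic energy between the separate, relaxed molecules of the two sides at ωB97M-V/def2-TZVP//B3LYP-D3(BJ)/def2-SVP in the gas phase on the endo ortho path. Next comes a reaction energy of -40.9 kcal/mol in electronic energy between the separate, relaxed molecules of the two sides at ωB97M-V/def2-TZVP//B3LYP-D3(BJ)/def2-SVP in the gas phase on the endo meta path. Then comes a reaction energy of -39.9 kcal/mol in electronic energy between the separate, relaxed molecules of the two sides at ωB97M-V/def2-TZVP//B3LYP-D3(BJ)/def2-SVP in the gas phase on the exo ortho path.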